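`c1ccc([C:4]#[N+:7][S-:3])cc1.C[C:8]#[C:6]c1ccco1`

How much does the barrier of this step differ from one level of theory to another?

Start with the bonds that have to be made, C4-C6 and S3-C8, in `c1ccc([C:4]#[N+:7][S-:3])cc1.C[C:8]#[C:6]c1ccco1>>C[c:8]1[s:3][n:7][c:4](-c2ccccc2)[c:6]1-c1ccco1`. Each new bond joins the two molecules. C4, which bears the phenyl group, meets C6, which bears the furan ring. S3, at the end of the chain C4, N7, S3, meets C8, which bears the methyl group. None of the drawn bonds breaks outright. C4-N7 and C6-C8 are drawn as triple bonds on the left, and both are part of the ring on the right. The product is a five-membered ring of carbon, sulfur and nitrogen atoms.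

The step drawn here, read from left to right, is a 1,3-dipolar cycloaddition of a nitrile sulfide to an alkyne.

The drawings give no height for the barrier, so a calculation has to supply it. The saddle point and the minima on both sides were optimised at B3LYP-D3(BJ)/def2-SVP, and each other level is a single point on those geometries. For what comes now, the level is B3LYP-D3(BJ)/def2-SVP in the gas phase, the energies are given in electronic energy and a barrier is counted from the separated molecules, unless something else is named. What does going to M06-2X/def2-TZVP do to the barrier? What does going to PBE0-D3(BJ)/def2-TZVP do to it? And what height does each level give?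

Take the shifts ahead of the heights, in the order of those questions. Going from B3LYP-D3(BJ)/def2-SVP to M06-2X/def2-TZVP//B3LYP-D3(BJ)/def2-SVP, in electronic energy in the gas phase, raises the barrier, counted from the separated molecules, by 5.7 kcal/mol. As for the other single-point level, going from B3LYP-D3(BJ)/def2-SVP to PBE0-D3(BJ)/def2-TZVP//B3LYP-D3(BJ)/def2-SVP, in electronic energy in the gas phase, raises the barrier, counted from the separated molecules, by 1.8 kcal/mol.

Now the heights themselves, with the geometry's own level named at the head of the list: the barrier in electronic energy above the separated molecules in the gas phase, always with the saddle point and the minima on both sides as optimised at B3LYP-D3(BJ)/def2-SVP, comes to 8.1 kcal/mol at B3LYP-D3(BJ)/def2-SVP, 13.8 kcal/mol at M06-2X/def2-TZVP and 9.9 kcal/mol at PBE0-D3(BJ)/def2-TZVP.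

The same question can be put to the two ends of the path, the separated molecules and the finished ring. What energy lies between them at each level? The optimised structures give a -75.2 kcal/mol reaction energy between the separate, relaxed molecules of the two sides, in electronic energy at B3LYP-D3(BJ)/def2-SVP in the gas phase. Beside it stands a -75.9 kcal/mol reaction energy between the separate, relaxed molecules of the two sides, in electronic energy at M06-2X/def2-TZVP//B3LYP-D3(BJ)/def2-SVP in the gas phase. The third entry is a -84.6 kcal/mol reaction energy between the separate, relaxed molecules of the two sides, in electronic energy at PBE0-D3(BJ)/def2-TZVP//B3LYP-D3(BJ)/def2-SVP in the gas phase.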